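Start with what hangs on the reacting atoms in `CC(C)O[C:1]#[C:7][CH2:6][O:4][CH:3]=[CH2:5]`. C1 is one end of a triple bond to C7 and carries an isopropoxy group. C7 is joined to the methylene carbon C6, and C6 is joined to the oxygen O4. On the other side of O4 sits a vinyl group, made up of C3 and the terminal methylene carbon C5. The product is `CC(C)O[C:1]([CH2:5][CH:3]=[O:4])=[C:7]=[CH2:6]`. To get there, C5-C1 forms and O4-C6 breaks. As drawn, C3-O4 rises to a double bond, which gives an aldehyde, and C5-C3 drops to a single bond. C6-C7 rises to a double bond, while C7-C1 drops to a double bond, so the three carbons end up as an allene that still bears the isopropoxy group on C1. At the transition state the reacting atoms form a ring of six atoms.

What would one make of this from the drawings alone? The forecaster reasoned that all the electrons move around one closed loop, so it expected a single event with no intermediate. The forecaster argued that breaking the bond from O4 to the methylene carbon should be easy, since a carbonyl group would come out of it. It reasoned further that positive character would build up on the three-carbon fragment as that bond stretches, and that the isopropoxy group on C1 could spread this charge. The bond from oxygen was therefore expected to change before the new carbon-carbon bond. The forecaster thought the transition state would lie in the middle of the path. For the height of the climb, the forecaster judged that an alkyne should make the shift harder than an alkene, and that the alkoxy group and the emerging carbonyl would give part of that cost back.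

Now to the computed path, with two conventions settled beforehand. For the energies, what follows is electronic energy at B3LYP-D3(BJ)/def2-SVP in the gas phase wherever nothing else is named, with each barrier counted from the minimum at the reactant end of the path. For the bonds, charges are IAO charges and bond orders are Wiberg bond orders in the IAO basis.

The place to look at the start is the gap between C5 and C1, alongside the bond that still ties C6 to O4: 4% into the stretch of the path in which the bonds change, the electronic energy at B3LYP-D3(BJ)/def2-SVP in the gas phase stands at 13.6 kcal/mol above the minimum at the reactant end of the path; C5-C1 is 2.59 Å long (bond order 0.05), O4-C6 is 1.48 Å long (0.87).

The next question is where the top of the hill stands. In the calculation, the transition state comes at 39% of the stretch of the path in which the bonds change. On that location, the blind forecast that the transition state would be central does not hold: judged by how far the bond changes have come, the transition state is early.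

How high is it? The climb along this path comes out as a barrier in electronic energy above the minimum at the reactant end of the path at B3LYP-D3(BJ)/def2-SVP in the gas phase that comes to 24.2 kcal/mol. A single-point energy on the same geometries returns a barrier in electronic energy above the minimum at the reactant end of the path at ωB97M-V/def2-TZVP//B3LYP-D3(BJ)/def2-SVP in the gas phase that comes to 28.4 kcal/mol. The blind forecast of 25.0 kcal/mol for the barrier in electronic energy above the minimum at the reactant end of the path at B3LYP-D3(BJ)/def2-SVP in the gas phase came out 0.8 kcal/mol too high, which counts as a hit.

Which of the two bonds moves when? The path has a marker for each: O4-C6 is half changed at 42% of the stretch of the path in which the bonds change, and C5-C1 is half changed at 52% of that stretch. As to the sequence, the blind forecast that O4-C6 would change before C5-C1 along the path has the numbers leaning its way: they put O4-C6 ahead, though not by enough on every measure for a firm call.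

Is there any stop on the way across? Regarding the form of the path, the forecast that the path would run in one stage holds: the path runs in one stage.

What remains is the product end, where the thing to check is the new carbon-carbon link and the distance that now separates O4 from C6: 99% into the stretch of the path in which the bonds change, the electronic energy at B3LYP-D3(BJ)/def2-SVP in the gas phase stands at 8.4 kcal/mol below the minimum at the reactant end of the path; C5-C1 is 1.56 Å long (bond order 0.92), O4-C6 is 2.39 Å long (0.04).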